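`[OH+]=C([CH:4]=[CH2:6])/[CH:1]=[CH:3]/[c:9]1ccc(Cl)cc1`

One bond has to be made, C6-C3, and it joins the two ends of the molecule. C6 is the methylene end of the vinyl group, and C3 is the alkene carbon that carries the para-chlorophenyl ring. C6-C4 drops to a single bond. C1-C3 drops to a single bond. Nothing has to break outright.

The starting cation `[CH2:6]=[CH:4]C(=[OH+])/[CH:1]=[CH:3]/[c:9]1ccc(Cl)cc1` has its positive charge drawn on oxygen, with the vinyl group on one side of the central carbon and the aryl-bearing chain on the other. In `OC1=[CH:1][C@H:3]([c:9]2ccc(Cl)cc2)[CH2:6][CH+:4]1` the carbons have closed a five-membered ring. The oxygen is now a hydroxyl group on a ring carbon, that carbon is double-bonded to C1, and the formal positive charge stands on C4.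

Between these two structures lies a saddle point. It and the minima on both sides were optimised at B3LYP-D3(BJ)/def2-SVP. Two further levels, M06-2X/6-31G(d) and ωB97M-V/def2-TZVP, are single points on those geometries. How high is the climb to this saddle point? What does a change of level do to that number, and by how much for each of the two single points?

Barriers are counted from the reactant at its lowest located minimum; unless something else is named they are given in electronic energy, in the gas phase, at B3LYP-D3(BJ)/def2-SVP.

In the calculation, set against B3LYP-D3(BJ)/def2-SVP, M06-2X/6-31G(d)//B3LYP-D3(BJ)/def2-SVP lowers the barrier, counted from the reactant at its lowest located minimum, by 3.9 kcal/mol, both in electronic energy in the gas phase. The remaining level is the next one to ask about. Computed the same way, set against B3LYP-D3(BJ)/def2-SVP, ωB97M-V/def2-TZVP//B3LYP-D3(BJ)/def2-SVP lowers the barrier, counted from the reactant at its lowest located minimum, by 5.1 kcal/mol, both in electronic energy in the gas phase.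

With both shifts in hand, what are the barriers themselves, level by level? For this ring closure, the barrier in electronic energy above the reactant at its lowest located minimum in the gas phase, always with the saddle point and the minima on both sides as optimised at B3LYP-D3(BJ)/def2-SVP, comes to 28.5 kcal/mol at B3LYP-D3(BJ)/def2-SVP, 24.7 kcal/mol at M06-2X/6-31G(d) and 23.5 kcal/mol at ωB97M-V/def2-TZVP.

That leaves the other end of the step, the cyclised cation set against the open one. What does each level say about the energy between them? Going by the calculation, the step has a reaction energy of 18.4 kcal/mol in electronic energy between the separate, relaxed molecules of the two sides at B3LYP-D3(BJ)/def2-SVP in the gas phase. Next comes a reaction energy of 14.0 kcal/mol in electronic energy between the separate, relaxed molecules of the two sides at M06-2X/6-31G(d)//B3LYP-D3(BJ)/def2-SVP in the gas phase. The third entry is a reaction energy of 12.3 kcal/mol in electronic energy between the separate, relaxed molecules of the two sides at ωB97M-V/def2-TZVP//B3LYP-D3(BJ)/def2-SVP in the gas phase.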